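`C/[N+:1]([CH2-:3])=[CH:2]\C#N.C[Se][CH:8]=[CH2:9]`

The cyano group sits on C2 of the ylide and the methylselanyl group on C8 of the alkene in the reaction as drawn: `C/[N+:1]([CH2-:3])=[CH:2]\C#N.C[Se][CH:8]=[CH2:9]>>C[Se][C@@H:8]1[C@@H:2](C#N)[N:1](C)[CH2:3][CH2:9]1`. The step drawn here, read from left to right, is a 1,3-dipolar cycloaddition of an azomethine ylide to an alkene. The ylide, `C/[N+:1]([CH2-:3])=[CH:2]\C#N`, has a three-atom chain C2, N1, C3 with nitrogen at its centre. N1 bears a methyl group and a formal positive charge and is doubly bonded to C2, which carries one hydrogen and the cyano group. C3 is a methylene end with a formal negative charge and two hydrogens as its only substituents. The alkene, `C[Se][CH:8]=[CH2:9]`, is methyl vinyl selenide: C8 carries one hydrogen and the selenium atom, whose other bond goes to a methyl group, and C9 is an unsubstituted methylene end. Both molecules are neutral overall. Two bonds form in this step, C2-C8 and C3-C9, so the cyano-bearing carbon of the ylide is joined to the selenium-bearing carbon of the alkene, and the two methylene ends are joined to each other. N1-C2 and C8-C9 each drop to a single bond. The saddle point of the step is exo in shape. The product, `C[Se][C@@H:8]1[C@@H:2](C#N)[N:1](C)[CH2:3][CH2:9]1`, has a new five-membered ring of N1, C2, C8, C9 and C3, made up of one nitrogen and four carbons. In it N1 is a neutral tertiary amine nitrogen that keeps its methyl group, C2 and C8 are adjacent stereocentres bearing the cyano and methylselanyl groups, and C3 and C9 are ring methylene groups. On geometries from B3LYP-D3(BJ)/def2-SVP throughout: electronic energies in the gas phase, with barriers from the complex of the two partners. Counted from the separated molecules this step's barrier at B3LYP-D3(BJ)/def2-SVP is negative, -2.6 kcal/mol: the two first bind to a complex 6.5 kcal/mol below them, and the saddle point still lies below where they started; so the barriers here count from that complex. Keep basis-set superposition in mind: with a double-zeta basis, partners that sit close use each other's basis functions, so the complex and the saddle point both come out a few kcal/mol too low relative to the separated molecules. Between B3LYP-D3(BJ)/def2-SVP and ωB97M-V/def2-TZVP this step's barrier moves by +2.0 kcal/mol: from 3.9 kcal/mol to 5.9 kcal/mol. Among the 308 steps of its class computed alike the median move is +1.5 kcal/mol; between +0.4 kcal/mol and +2.5 kcal/mol lie eight of ten: this step lies inside that span. Add the class's median to a barrier at B3LYP-D3(BJ)/def2-SVP: in eight of ten or more of these steps the sum lay within 1.1 kcal/mol of the barrier at ωB97M-V/def2-TZVP; on a next step of the class allow for as much. For this step too the sum came within the allowance: 5.4 kcal/mol, 0.5 kcal/mol from its barrier at ωB97M-V/def2-TZVP; with nothing added the two barriers lie 2.0 kcal/mol apart; this step is one of the 308 steps counted.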